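I read the neighbours of the reacting atoms off the drawing: `S1[C@H](c2[c:1]c(ccc2[N+]([O-])=O)OC[CH:9]=[CH2:4])SC[C@H](C1)C(C)(C)C>>[c:1]12[CH2:4][CH:9]COc2ccc([N+]([O-])=O)c1[C@H]1SC[C@@H](CS1)C(C)(C)C`. C1 is the aryl carbon with the unpaired electron and no hydrogen. One ring neighbour of C1 carries the oxygen of the allyl ether. The other ring neighbour carries the sulfur ring, and that sulfur ring bears a tert-butyl group. The nitro group sits on the next ring carbon beyond it. C4 is the terminal methylene of the allyl group. C9 is the alkene carbon beside it, joined to the methylene on the oxygen. I commit to the bond changes. C4-C1 forms. C4-C9 turns into a single bond. In the product, the unpaired electron stands on C9. What happens here is an attack of an aryl radical on an allyl group that closes a six-membered ring.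

Now the saddle point. How close are C4 and C1 there? How much has the alkene bond stretched? The transition state shows C4-C1 measuring 2.28 Å at the saddle point and a C4-C9 distance of 1.35 Å in the transition structure. For scale, the alkene bond has C4-C9 of length 1.32 Å at the path's start. The new ring has C4-C1 measuring 1.53 Å at the product end and a C4-C9 distance of 1.48 Å at the path's end.

Next come the energies, and barriers start from the minimum on the reactant side, as gas-phase free energy (298 K and 1 atm, low modes treated after Grimme). The origin of both energies and geometries is OrbMol v2, which is a neural network potential. How high is the climb to that saddle point? The climb comes out as a 12.0 kcal/mol barrier. Where does the step finish? The calculation puts it at a -22.2 kcal/mol reaction energy between the path's two minima. The path began from one initial conformer. The potential stands in for ωB97M-V/def2-TZVPD.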